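A: The step as drawn: `Fc1ccccc1-c1ccc[n:9][c:4]1[N:2]=[N+:1]=[N-:8]>>Fc1ccccc1-c1ccc[n:9]2[n:8][n:1][n:2][c:4]12`. The forecaster thought that the lone pair of the ring nitrogen N9 would reach for the electrophilic end of the azide chain at N8.

B: What can anyone read off the drawing itself, before any reasoning about energy?

A: The chain N2, N1, N8 hangs on C4, and C4 is bonded to N9 in the six-membered ring. An ortho-fluorophenyl group sits on the ring carbon next to C4. N9-N8 forms, so a new five-membered ring closes onto the six-membered one.

B: And the class of the step?

A: As drawn, from left to right, this step is an azide-tetrazole ring closure.

B: What did the forecaster make of the height of the climb?

A: The forecaster reasoned that with no bond to break the cost would lie in bending the azide chain and rotating it toward N9. It also expected some lost stabilisation of the six-membered ring. The entropic cost should be small for one molecule closing on itself.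

B: And the fluorophenyl group next door?

A: The forecaster thought that the group would push on the azide when the chain turned away from N9. It expected weak electron withdrawal from the same group. The forecaster judged that these effects would nearly cancel. The forecaster concluded with one figure for the barrier in free energy.

B: What picture of the saddle point came from that?

A: The forecaster reasoned that a bond built from a lone pair and a weak electrophile should leave N9 and N8 well separated compared with the final bond. It expected the product to be more stable than the reactant. The forecaster pictured a central saddle point, midway between the open chain and the closed ring. It guessed a single value for the N9-N8 distance there.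

B: Now the calculation. What are its terms for energies?

A: Throughout, barriers are counted from the minimum at the reactant end of the path; unless something else is named they are given in free energy (harmonic, 1 atm), in the gas phase, at ωB97M-V/def2-TZVP//B3LYP-D3(BJ)/def2-SVP.

B: How high is the climb, then?

A: The barrier in free energy (harmonic, 1 atm) above the minimum at the reactant end of the path in the gas phase, always with the saddle point and the minima on both sides as optimised at B3LYP-D3(BJ)/def2-SVP, comes to 19.9 kcal/mol at B3LYP-D3(BJ)/def2-SVP, 20.9 kcal/mol at M06-2X/6-31G(d), 21.0 kcal/mol at ωB97X-D/6-311+G(d,p), 21.8 kcal/mol at ωB97X-D/def2-TZVP and 20.1 kcal/mol at ωB97M-V/def2-TZVP. The blind forecast of 19.0 kcal/mol for the barrier in free energy (harmonic, 1 atm) above the minimum at the reactant end of the path at ωB97M-V/def2-TZVP//B3LYP-D3(BJ)/def2-SVP in the gas phase was 1.1 kcal/mol too low, which counts as a hit.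

B: And where does the path end in energy?

A: The step carries a -3.5 kcal/mol reaction energy in free energy (harmonic, 1 atm) between the minima at the two ends of the path at ωB97M-V/def2-TZVP//B3LYP-D3(BJ)/def2-SVP in the gas phase.

B: Turn to the new bond. What distances does the optimised geometry offer?

A: The calculation has N9-N8 measuring 1.35 Å at the product end of the path and N9-N8 measuring 2.01 Å at the transition state. The forecast of 2.05 Å for N9-N8 was 0.04 Å too long, which counts as a hit.

B: How many stages does the path have?

A: Along the path the bonds change in one stage.

B: What about the electrons along the way? Which terms apply to them?

A: Here the bond orders are of Wiberg's kind, in the IAO basis and the charges are IAO charges, at B3LYP-D3(BJ)/def2-SVP. On the ring nitrogen the calculation has -0.31 e on N9 at the reactant end of the path and -0.19 e on N9 at the transition state. On the outer nitrogen of the chain it has -0.13 e on N8 at the reactant end of the path and -0.07 e on N8 at the transition state.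

B: And how far have the three changing bonds come at the saddle point?

A: The computed structure carries N9-N8 with a bond order of 0.42, C4-N2 with a bond order of 1.16 and N1-N8 with a bond order of 2.11. N9-N8 has covered 34% of the way to its product bond order. The blind forecast that the transition state would be central does not hold: the transition state is early.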